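The azide `C[Si](C)(C)[N:1]=[N+:4]=[N-:7]` has a trimethylsilyl group on N1. N1 is joined to the central N4, and N4 is joined to the terminal N7, which bears no other group. As drawn, N4 has a formal plus charge and N7 a formal minus charge. The alkyne `[CH:8]#[C:9]OC` has a methoxy group on C9, and its other carbon, C8, carries a hydrogen. The two ends of the azide differ and so do the two ends of the alkyne, so the molecules can meet in two ways. Both ways give a five-membered ring holding three nitrogens in a row and two carbons.

Call the one the substituted carbon at terminal nitrogen path. The methoxy-bearing C9 is joined to N7, and C8 is joined to the silyl-bearing N1. The new bonds are N1-C8 and N7-C9, and the product is `CO[c:9]1[cH:8][n:1]([Si](C)(C)C)[n:4][n:7]1`. Call the other the substituted carbon at substituted nitrogen path. Here N1-C9 and N7-C8 form, and the product is `COc1cnnn1[Si](C)(C)C`, with the methoxy group and the silyl group on neighbouring ring atoms. Written with atom labels, the two reactions are `C[Si](C)(C)[N:1]=[N+:4]=[N-:7].CO[C:9]#[CH:8]>>CO[c:9]1[n:7][n:4][n:1]([Si](C)(C)C)[cH:8]1` and `C[Si](C)(C)[N:1]=[N+:4]=[N-:7].CO[C:9]#[CH:8]>>CO[c:9]1[n:1]([Si](C)(C)C)[n:4][n:7][cH:8]1`.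

From the structures alone, the forecaster reasoned that polarity would settle the pairing and that the size of the groups would count for little. It thought that the oxygen lone pair of the methoxy group would push electron density onto C8. The forecaster expected C8 to be the nucleophilic end of the alkyne and C9 the electrophilic end. The forecaster expected that the path forming N1-C9 and N7-C8 would have the lower barrier. The forecaster judged that the silyl group beside the methoxy carbon would carry a penalty. It reasoned that long silicon bonds and a small methoxy group would keep this penalty from overriding the electronic preference, and it expected that the penalty would trim the margin between the paths.

Barriers are counted from the separated molecules; unless something else is named they are given in electronic energy, in the gas phase, at ωB97M-V/def2-TZVP//B3LYP-D3(BJ)/def2-SVP. On the ordering of the two paths: the blind forecast that the substituted carbon at substituted nitrogen path would have the lower barrier holds: the barrier in electronic energy above the separated molecules at ωB97M-V/def2-TZVP//B3LYP-D3(BJ)/def2-SVP in the gas phase on the substituted carbon at terminal nitrogen path, 24.0 kcal/mol, is higher than that on the substituted carbon at substituted nitrogen path, 20.3 kcal/mol. The blind forecast of 3.0 kcal/mol for the gap by which the substituted carbon at substituted nitrogen path would lie below the other, both barriers taken in electronic energy above the separated molecules at ωB97M-V/def2-TZVP//B3LYP-D3(BJ)/def2-SVP in the gas phase, came out 0.7 kcal/mol too small, which counts as a hit.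

In the calculation, the barrier in electronic energy above the separated molecules at ωB97M-V/def2-TZVP//B3LYP-D3(BJ)/def2-SVP in the gas phase of the substituted carbon at terminal nitrogen path lies 3.7 kcal/mol above that of the substituted carbon at substituted nitrogen path. The substituted carbon at substituted nitrogen path is favoured over the substituted carbon at terminal nitrogen path, of the paths computed.

What do the two saddle points look like? In each transition state the reacting atoms form a ring of five atoms. The bond orders are of Wiberg's kind, in the IAO basis, at B3LYP-D3(BJ)/def2-SVP. How far have the new bonds come at each of them?

Start with the path that joins C9 to N7: N1-C8 has made 24% of its change in bond order at the transition state of the substituted carbon at terminal nitrogen path, and N7-C9 has made 20% of its change in bond order. N1-C8 and N7-C9 are about equally far along at the transition state of the substituted carbon at terminal nitrogen path. The other path joins C9 to N1, and there N1-C9 has made 24% of its change in bond order at the transition state of the substituted carbon at substituted nitrogen path, while N7-C8 has made 22% of its change in bond order. At the transition state of the substituted carbon at substituted nitrogen path, N1-C9 and N7-C8 are about equally far along.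

As for the position along the reaction, the transition state is early in both paths. The two paths are about the same in the mean share of their change in bond order that the two forming bonds have made and the synchronicity, all at the transition state. As drawn, the two transition states differ in their pairing of ends: the silyl-bearing N1 meets the methoxy-bearing C9 on one path and the hydrogen-bearing C8 on the other.

Now the two products, which differ in where the methoxy group stands relative to the silyl group. For these, the reaction energy in electronic energy between the separate, relaxed molecules of the two sides at ωB97M-V/def2-TZVP//B3LYP-D3(BJ)/def2-SVP in the gas phase on the substituted carbon at substituted nitrogen path, -74.8 kcal/mol, and that on the substituted carbon at terminal nitrogen path, -75.2 kcal/mol, are about the same.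

The two saddle points can also be read from a second set of barriers: the barrier in electronic energy above the separated molecules at B3LYP-D3(BJ)/def2-SVP in the gas phase on the substituted carbon at substituted nitrogen path, 15.0 kcal/mol, is lower than that on the substituted carbon at terminal nitrogen path, 17.6 kcal/mol.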